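Which bonds change in this step, and what sits at each reacting atom: `C[C:5]1=[CH:3][CH:4]=[CH:2]C1.C[CH:8]=[O:1]>>C[C@@:5]12C[C@@H:2]([CH:4]=[CH:3]1)[C@@H:8](C)[O:1]2`?

The bonds to make are C2-C8 and C5-O1, and the bonds to rework are C8-O1, C2-C4, C3-C5 and C4-C3. As drawn, from left to right, this step is a hetero-Diels-Alder reaction of a diene with a heterodienophile.

Take the two molecules one at a time. The diene, `C[C:5]1=[CH:3][CH:4]=[CH:2]C1`, is a five-membered carbon ring. Its double bonds are C3-C5 and C2-C4, joined through the single bond C4-C3, and a methylene carbon closes the ring between C2 and C5. C5 is one end of the diene and carries a methyl group; C2 is the other end and carries one hydrogen. The inner atoms C3 and C4 carry one hydrogen each.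

The heterodienophile, `C[CH:8]=[O:1]`, is acetaldehyde. Its reacting bond is the carbon-oxygen double bond C8-O1. C8 carries a methyl group and one hydrogen, and O1 is bonded to C8 alone.

The methyl-bearing end of the diene, C5, takes the oxygen through the new bond C5-O1, and C2 takes the aldehyde carbon through the new bond C2-C8. C8-O1, C2-C4 and C3-C5 each drop to a single bond, and C4-C3 rises to a double bond. At the saddle point the reacting atoms form a ring of six atoms, and the shape is endo.

The product, `C[C@@:5]12C[C@@H:2]([CH:4]=[CH:3]1)[C@@H:8](C)[O:1]2`, is a bridged bicycle with C5 and C2 as its bridgeheads: a new bridge of O1 and C8 spans them, beside the methylene carbon and the alkene unit C4-C3. C5 now bears O1 and keeps its methyl group, C2 bears C8 and keeps its hydrogen, and C8 keeps its methyl group and hydrogen.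

Gas phase, electronic energies, barriers from the separated molecules; the geometries come from B3LYP-D3(BJ)/def2-SVP. -7.0 kcal/mol: by so much this step's barrier moves from B3LYP/def2-SVP, 22.0 kcal/mol, to B3LYP-D3(BJ)/def2-SVP, 15.0 kcal/mol. Its class, 638 steps computed alike, has a median of -7.2 kcal/mol for that change, with eight of ten from -8.9 kcal/mol to -6.0 kcal/mol: this step lies inside that span. A next step of this class computed alike: its barrier at B3LYP/def2-SVP plus the class's median, give or take 1.7 kcal/mol, is what to expect at B3LYP-D3(BJ)/def2-SVP: it held in eight of ten or more of these steps. Tried on this step: 14.8 kcal/mol expected, 15.0 kcal/mol found at B3LYP-D3(BJ)/def2-SVP: off by 0.2 kcal/mol, inside the allowance.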